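The bonds to make and break in `CC(C)[C:7]#[C:5][CH2:9][O:8][S@:3](=O)c1ccccc1>>CC(C)[C:7](=[C:5]=[CH2:9])[S@@:3](=O)(c1ccccc1)=[O:8]`: C7-S3 forms and C9-O8 breaks. As drawn, from left to right, this step is a [2,3] rearrangement of a propargyl sulfinate to an allenyl sulfone.

Going through the drawing: C7 bears the isopropyl group and is triple-bonded to C5, C5 is joined to the methylene carbon C9, C9 carries O8, and O8 is tied to S3, which also holds a phenyl ring and a second oxygen. In the product S3 stands on C7, C5-C9 rises to a double bond, O8-S3 rises to a double bond, and C7-C5 goes from triple to double.

Open points. Does the path stop at an intermediate on the way? How stretched are the two bonds at the saddle point, and how far has each changed? Where does that point lie between reactant and product? Which way does charge move between O8 and S3? How high is the climb, and where does the step end?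

At the transition state the reacting atoms C7, C5, C9, O8 and S3 form a ring of five atoms. The saddle point shows 2.33 Å for C7-S3 and 1.91 Å for C9-O8 at the transition state. For comparison, the ends of the path have C9-O8 measuring 1.43 Å at the reactant end of the path and C7-S3 measuring 1.82 Å at the product end of the path. The bond orders are of Wiberg's kind, in the IAO basis and the charges are IAO charges, at B3LYP-D3(BJ)/def2-SVP. C7-S3 stands at 41% of its change in bond order at the transition state, and C9-O8 stands at 52% of its change in bond order. On average the two forming and breaking bonds stand at 46% of their change in bond order. The step carries a synchronicity of 0.88 at the transition state. The saddle point is central, and the path has a single stage.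

On charge, the calculation has O8 with a charge of -0.56 e at the reactant end of the path, next to O8 with a charge of -0.71 e at the transition state. Its partner shows S3 with a charge of 1.24 e at the reactant end of the path, next to S3 with a charge of 1.49 e at the transition state.

Now the climb. Unless something else is named, an energy here is an electronic energy at ωB97X-D/def2-TZVP on geometries from B3LYP-D3(BJ)/def2-SVP in the gas phase, and a barrier is counted from the minimum at the reactant end of the path. The calculation gives a barrier of 31.3 kcal/mol at ωB97X-D/def2-TZVP//B3LYP-D3(BJ)/def2-SVP in the gas phase, in electronic energy, above the minimum at the reactant end of the path. The step closes with a reaction energy of -13.4 kcal/mol at ωB97X-D/def2-TZVP//B3LYP-D3(BJ)/def2-SVP in the gas phase, in electronic energy, between the minima at the two ends of the path.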